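In `O=C(C(F)(F)F)/[CH:5]=[CH:6]\[CH2:1][O:3][C:9]#[N:8]>>O=C(C(F)(F)F)[C@@H:5]([N:8]=[C:9]=[O:3])[CH:6]=[CH2:1]`, C5 carries a trifluoroacetyl group, C6 is joined to C5 by a double bond, and the methylene carbon C1 on C6 carries the cyanate oxygen O3, bonded to C9, with N8 at the end of the cyano group. On the product side, C5 carries the trifluoroacetyl group, the isocyanate nitrogen N8 and a vinyl group. As drawn, from left to right, this step is a [3,3]-sigmatropic rearrangement of an allylic cyanate or thiocyanate to an isocyanate or isothiocyanate. The new bond N8-C5 forms, O3-C1 breaks, C1-C6 rises to a double bond, C6-C5 drops to a single bond, N8-C9 drops to a double bond and C9-O3 rises to a double bond, all in the same step. At the transition state the reacting atoms form a ring of six atoms. This transition state is s-cis: the non-reacting carbonyl group on C5 has its oxygen on the same side of its bond to C5 as the double bond C6-C5.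

The forecaster expected one concerted shift with no charged intermediate. The forecaster reasoned that the trifluoroacetyl group should make C5 a good acceptor for the nitrogen lone pair, which should lower the barrier, but the premise is mistaken: that group makes the far carbon, C6, the electrophilic end of the alkene. The forecaster reasoned that the change from the cyanate to the isocyanate linkage should provide a large driving force. A stronger carbon-nitrogen bond in exchange for the carbon-oxygen single bond should add to it. The loss of the conjugation between ketone and alkene should temper the reaction energy.

For the figures that follow, unless something else is named, an energy here is an electronic energy at ωB97M-V/def2-TZVP on geometries from B3LYP-D3(BJ)/def2-SVP in the gas phase and a barrier is counted from the reactant at its lowest located minimum. The calculation finds a barrier that comes to 22.2 kcal/mol above the reactant at its lowest located minimum, in electronic energy at ωB97M-V/def2-TZVP//B3LYP-D3(BJ)/def2-SVP in the gas phase. The blind forecast of 23.0 kcal/mol for the barrier in electronic energy above the reactant at its lowest located minimum at ωB97M-V/def2-TZVP//B3LYP-D3(BJ)/def2-SVP in the gas phase turned out 0.8 kcal/mol too high, which counts as a hit. The count can also start elsewhere on the surface: the same saddle point has a barrier that comes to 22.3 kcal/mol above the minimum at the reactant end of the path, in electronic energy at ωB97M-V/def2-TZVP//B3LYP-D3(BJ)/def2-SVP in the gas phase.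

Five levels stand side by side for this saddle point: the barrier in electronic energy above the reactant at its lowest located minimum in the gas phase, always with the saddle point and the minima on both sides as optimised at B3LYP-D3(BJ)/def2-SVP, comes to 16.8 kcal/mol at B3LYP-D3(BJ)/def2-SVP, 20.5 kcal/mol at PBE0-D3(BJ)/def2-SVP, 19.5 kcal/mol at PBE0-D3(BJ)/def2-TZVP, 22.9 kcal/mol at ωB97X-D/6-311+G(d,p) and 22.2 kcal/mol at ωB97M-V/def2-TZVP. Set against the level of the geometries, in electronic energy in the gas phase, the change from B3LYP-D3(BJ)/def2-SVP to PBE0-D3(BJ)/def2-SVP//B3LYP-D3(BJ)/def2-SVP raises the barrier, counted from the reactant at its lowest located minimum, by 3.7 kcal/mol, and in electronic energy in the gas phase, the change from B3LYP-D3(BJ)/def2-SVP to PBE0-D3(BJ)/def2-TZVP//B3LYP-D3(BJ)/def2-SVP raises the barrier, counted from the reactant at its lowest located minimum, by 2.7 kcal/mol. In the same comparison, in electronic energy in the gas phase, the change from B3LYP-D3(BJ)/def2-SVP to ωB97X-D/6-311+G(d,p)//B3LYP-D3(BJ)/def2-SVP raises the barrier, counted from the reactant at its lowest located minimum, by 6.1 kcal/mol.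

The last variation is the medium. At B3LYP-D3(BJ)/def2-SVP, in electronic energy, a conductor-like polarizable continuum model of acetonitrile in place of the gas phase raises the barrier, counted from the reactant at its lowest located minimum, by 1.1 kcal/mol, and at B3LYP-D3(BJ)/def2-SVP, in electronic energy, the SMD (solvation model based on density) continuum model of acetonitrile in place of the gas phase moves the barrier, counted from the reactant at its lowest located minimum, by 0.5 kcal/mol: the two values count as about the same. In the remaining two cases, at B3LYP-D3(BJ)/def2-SVP, in electronic energy, a conductor-like polarizable continuum model of toluene in place of the gas phase moves the barrier, counted from the reactant at its lowest located minimum, by 0.7 kcal/mol: the two values count as about the same, and at B3LYP-D3(BJ)/def2-SVP, in electronic energy, the SMD (solvation model based on density) continuum model of toluene in place of the gas phase moves the barrier, counted from the reactant at its lowest located minimum, by 0.0 kcal/mol: the two values count as about the same.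

The step ends at a reaction energy of -24.4 kcal/mol between the reactant and the product, each at its lowest located minimum, in electronic energy at ωB97M-V/def2-TZVP//B3LYP-D3(BJ)/def2-SVP in the gas phase. The blind forecast of -21.0 kcal/mol for the reaction energy in electronic energy between the reactant and the product, each at its lowest located minimum at ωB97M-V/def2-TZVP//B3LYP-D3(BJ)/def2-SVP in the gas phase turned out 3.4 kcal/mol too high. The path shows a reaction energy of -21.8 kcal/mol between the minima at the two ends of the path, in electronic energy at ωB97M-V/def2-TZVP//B3LYP-D3(BJ)/def2-SVP in the gas phase. The same two minima have a reaction energy of -25.0 kcal/mol between the minima at the two ends of the path, in electronic energy at B3LYP-D3(BJ)/def2-SVP in the gas phase.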